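`C[N:1]1C[CH:9]1C.O=[C:7]=[O:4]`

Study notes on this ring expansion, for later. N1 carries a methyl group, and C9, its neighbour in the small ring, carries another. The remaining ring atom is a plain methylene carbon. The partner is carbon dioxide, with C7 in the middle and O4 as one of its two oxygens. The reaction as drawn: `C[N:1]1C[CH:9]1C.O=[C:7]=[O:4]>>C[N:1]1C[CH:9](C)[O:4][C:7]1=O`. Reading the two sides: N1-C7 forms, C9-O4 forms, C9-N1 breaks, and C7-O4 drops to a single bond. The three-membered ring of the reactant gives way to a five-membered ring in the product.

From the structures alone one would expect N1 to attack C7 in the opening move. The forecaster reasoned that N1-C7 should change earlier than C9-N1 because the lone pair on N1 would be available at no cost to the ring. The forecaster assumed that C9-N1 would lengthen only once O4 had gained charge. The forecaster pictured two stages through one saddle point: an addition, then a ring opening and closing. The forecaster concluded that the transition state would be late because the cleaving of C9-N1 and the forging of C9-O4 would be concentrated there. The forecaster guessed a value for the barrier and reasoned that no outside electrophile or anion would be there to assist.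

Now the path, with two conventions to keep in mind. For the energies, the level is B3LYP-D3(BJ)/def2-SVP in the gas phase and the energies are given in electronic energy, unless something else is named; a barrier is counted from the complex of the two partners. For the bonds, by bond order is meant the Wiberg bond order in the IAO basis, by charge the IAO charge.

Look at N1 and C7: 25% into the stretch of the path in which the bonds change, the electronic energy at B3LYP-D3(BJ)/def2-SVP in the gas phase stands at 13.3 kcal/mol above the complex of the two partners; N1-C7 is 1.80 Å long (bond order 0.46), C9-O4 is 2.64 Å long (0.02), C9-N1 is 1.49 Å long (0.91).

Where does the transition state lie? The transition state lies at 61% of the stretch of the path in which the bonds change. The blind forecast that the transition state would be late does not hold: judged by how far the bond changes have come, the transition state is central.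

How high is that saddle point? The calculation gives a barrier in electronic energy above the complex of the two partners at B3LYP-D3(BJ)/def2-SVP in the gas phase that comes to 45.6 kcal/mol. Right beside it stands a barrier in electronic energy above the complex of the two partners at ωB97M-V/def2-TZVP//B3LYP-D3(BJ)/def2-SVP in the gas phase that comes to 50.4 kcal/mol. On the height, the blind forecast of 40.0 kcal/mol for the barrier in electronic energy above the complex of the two partners at B3LYP-D3(BJ)/def2-SVP in the gas phase lies 5.6 kcal/mol under the calculated value.

Do the bonds change together or one after the other? Along the path C9-O4 lags behind N1-C7, and along the path C9-O4 lags behind C9-N1. For the pair N1-C7 and C9-N1, the blind forecast that N1-C7 would change before C9-N1 along the path has the numbers leaning in its favour: they put N1-C7 ahead, though not by enough on every measure for a firm call. The forecast that the path would run in two stages does not hold: the path has a single stage.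

Now turn to C9 and its contacts with O4 and N1: 75% into the stretch of the path in which the bonds change, the electronic energy at B3LYP-D3(BJ)/def2-SVP in the gas phase stands at 37.0 kcal/mol above the complex of the two partners; N1-C7 is 1.43 Å long (bond order 0.99), C9-O4 is 2.21 Å long (0.50), C9-N1 is 2.21 Å long (0.12).

Note that the point at 75% of that stretch is not the path's end: its energy stands 61.1 kcal/mol above the minimum at the product end of the path. Between the two ends stands a -24.1 kcal/mol reaction energy in electronic energy between the minima at the two ends of the path at B3LYP-D3(BJ)/def2-SVP in the gas phase.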